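The bonds to make and break can be read straight from the drawing: `C1CC1/[CH:6]=[S+:9]/[O-:4].FC(F)(F)[C:7]#[C:3]C(F)(F)F>>FC(F)(F)[C:7]1=[C:3](C(F)(F)F)[O:4][S:9][C@H:6]1C1CC1`. Two new bonds have to form, C6-C7 and O4-C3. The carbon-sulfur double bond C6-S9 drops to a single bond, and the triple bond C7-C3 of the alkyne ends up as the double bond of the product ring. Nothing on the drawing is cut outright: O4 stays on S9 from start to finish, the cyclopropyl group stays on C6, and each trifluoromethyl group stays on its alkyne carbon. The step drawn here, read from left to right, is a 1,3-dipolar cycloaddition of a sulfine (a thiocarbonyl oxide) to an alkyne.

At the saddle point the reacting atoms C6, C7, C3, O4 and S9 form a ring of five atoms. That structure and the minima on both sides were optimised at B3LYP-D3(BJ)/def2-SVP, and every other level named here is a single point on those same geometries. Anyone planning this reaction has plain questions to ask. How high is the barrier at each level? How far apart do the levels put it? And what becomes of the reaction energy?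

The level is B3LYP-D3(BJ)/def2-SVP in the gas phase and the energies are given in electronic energy, unless something else is named; a barrier is counted from the separated molecules. The shifts come ahead of the barriers themselves, taken one functional after another. For the pair that keeps the functional and changes the basis set, in electronic energy in the gas phase, the change from B3LYP-D3(BJ)/def2-SVP to B3LYP-D3(BJ)/def2-TZVP//B3LYP-D3(BJ)/def2-SVP raises the barrier, counted from the separated molecules, by 9.7 kcal/mol. Next comes a change of both functional and basis set: in electronic energy in the gas phase, the change from B3LYP-D3(BJ)/def2-SVP to M06-2X/6-31G(d)//B3LYP-D3(BJ)/def2-SVP raises the barrier, counted from the separated molecules, by 2.7 kcal/mol. With the second functional on the other basis set, in electronic energy in the gas phase, the change from B3LYP-D3(BJ)/def2-SVP to M06-2X/def2-TZVP//B3LYP-D3(BJ)/def2-SVP raises the barrier, counted from the separated molecules, by 10.7 kcal/mol. The third functional completes the list: in electronic energy in the gas phase, the change from B3LYP-D3(BJ)/def2-SVP to ωB97X-D/def2-TZVP//B3LYP-D3(BJ)/def2-SVP raises the barrier, counted from the separated molecules, by 14.6 kcal/mol.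

Now the barriers, in the same order. The geometry's own level has a 2.4 kcal/mol barrier in electronic energy above the separated molecules at B3LYP-D3(BJ)/def2-SVP in the gas phase. Its partner with the other basis set comes out with a 12.2 kcal/mol barrier in electronic energy above the separated molecules at B3LYP-D3(BJ)/def2-TZVP//B3LYP-D3(BJ)/def2-SVP in the gas phase. The next single point brings a 5.1 kcal/mol barrier in electronic energy above the separated molecules at M06-2X/6-31G(d)//B3LYP-D3(BJ)/def2-SVP in the gas phase. Its partner has a 13.2 kcal/mol barrier in electronic energy above the separated molecules at M06-2X/def2-TZVP//B3LYP-D3(BJ)/def2-SVP in the gas phase. The list closes with a 17.1 kcal/mol barrier in electronic energy above the separated molecules at ωB97X-D/def2-TZVP//B3LYP-D3(BJ)/def2-SVP in the gas phase.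

The same five levels also put a number on the product. The calculation starts with a -72.0 kcal/mol reaction energy in electronic energy between the separate, relaxed molecules of the two sides at B3LYP-D3(BJ)/def2-SVP in the gas phase. Then comes a -50.5 kcal/mol reaction energy in electronic energy between the separate, relaxed molecules of the two sides at B3LYP-D3(BJ)/def2-TZVP//B3LYP-D3(BJ)/def2-SVP in the gas phase. The second functional opens with a -77.3 kcal/mol reaction energy in electronic energy between the separate, relaxed molecules of the two sides at M06-2X/6-31G(d)//B3LYP-D3(BJ)/def2-SVP in the gas phase. Its other basis set brings a -59.5 kcal/mol reaction energy in electronic energy between the separate, relaxed molecules of the two sides at M06-2X/def2-TZVP//B3LYP-D3(BJ)/def2-SVP in the gas phase. The third functional has a -55.7 kcal/mol reaction energy in electronic energy between the separate, relaxed molecules of the two sides at ωB97X-D/def2-TZVP//B3LYP-D3(BJ)/def2-SVP in the gas phase.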